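In the reaction `CC(=O)[N:5]=[S@:4](c1ccccc1)[CH2:6][C:7](C#N)=[CH2:2]>>CC(=O)[N:5]([CH2:2][C:7](C#N)=[CH2:6])[S:4]c1ccccc1`, the sulfur atom S4 carries a phenyl ring, the nitrogen atom N5 and the methylene carbon C6, and N5 carries an acetyl group. The step drawn here, read from left to right, is a [2,3] rearrangement of an allyl sulfilimine to an N-allyl sulfenamide. The reactant `[CH2:2]=[C:7](C#N)[CH2:6][S@:4](=[N:5]C(C)=O)c1ccccc1` has its sulfur-nitrogen bond drawn double, and its sulfur is drawn as a stereocentre with a defined configuration. Next to the sulfur, C6 links S4 to C7, a carbon that bears a cyano group and stands in a double bond to the terminal methylene carbon C2. The atoms N5, S4, C6, C7 and C2 make up one unbranched chain with N5 and C2 as its two ends, and the cyano group stands on the middle carbon of the allyl unit. The new bond C2-N5 forms between these ends, and C6-S4 breaks. C7-C6 rises to a double bond, and C2-C7 drops to a single bond. The sulfur-nitrogen bond is drawn single on the product side. In the product `[CH2:6]=[C:7](C#N)[CH2:2][N:5]([S:4]c1ccccc1)C(C)=O`, N5 bears the acetyl group, S4 and the methylene carbon C2; S4 bears the phenyl ring and N5, and its stereocentre is gone; C7 bears the cyano group, C2 and, through its double bond, the terminal methylene carbon C6. On geometries from B3LYP-D3(BJ)/def2-SVP throughout: electronic energies in the gas phase, with barriers from the reactant at its lowest located minimum. From M06-2X/def2-TZVP to ωB97M-V/def2-TZVP this step's barrier goes from 20.0 kcal/mol to 20.9 kcal/mol: by +0.9 kcal/mol. The moves of 70 steps computed alike in its class have the median +1.3 kcal/mol; eight of ten are found in the span from +0.8 kcal/mol to +1.7 kcal/mol: this step lies inside that span. What carries over to a next step computed alike is the barrier at M06-2X/def2-TZVP plus the class's median, with an allowance of 0.5 kcal/mol, as an estimate of the barrier at ωB97M-V/def2-TZVP: it held in eight of ten or more of these steps. Taken as it is, this step's barrier at M06-2X/def2-TZVP misses the one at ωB97M-V/def2-TZVP by 0.9 kcal/mol; once the median is added the distance is 0.4 kcal/mol (the sum: 21.3 kcal/mol): within the allowance. This step is one of the 70 steps counted.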